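I start with what the forecaster had in front of it. It could see the two structures, the bonds that change, the level and the medium. It could see no number of the calculation. I keep the numbers back for now too.

Partner A is `C=[CH:1]C`, which bears C1 and H1, and partner B is `CC(N)[N:8]=[C:6]=O`, which bears C6 and N8. I read the drawing. C1 is the inner alkene carbon of partner A. It carries a methyl group, and it carries H1. In partner B, C6 sits between N8 and an oxygen, with a double bond to each. N8 also carries a carbon that bears a methyl group and an amino group.

Now the changes. C6-C1 forms. H1 leaves C1 for N8, so C1-H1 breaks and N8-H1 forms. N8-C6 drops to a single bond. The alkene stays in the product, with C1 now joined to C6. At the transition state the reacting atoms form a ring of four atoms: C1, C6, N8 and H1.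

The forecaster reasoned that H1 had to bridge C1 and N8 while the new carbon-carbon bond was only partly made. It argued that breaking a strong vinylic bond to hydrogen would add to the cost. The forecaster thought that the electrophilic C6 and the proton-accepting N8 would help somewhat. The forecaster concluded that these costs would fix the barrier, and it guessed a figure. It expected C6-C1 to be advanced yet still long at the saddle point. It expected N8-H1 to be fairly long as well. The forecaster reasoned that C1-H1 would be substantially weakened with the new bonds only partly made. The forecaster judged that the transition state would be central.

Now I go to the calculation. Its saddle point has a single imaginary frequency of 1212i cm-1. Along the path the bonds change in one stage.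

I take one coordinate at a time, starting with the new carbon-carbon contact. The optimised structure has C6-C1 at 1.75 Å at the transition state, and next comes C6-C1 at 1.51 Å at the product end of the path. The blind forecast of 2.05 Å for C6-C1 at the transition state was 0.30 Å too long.

Now the hydrogen on its way to nitrogen. The saddle point has N8-H1 at 1.52 Å, and the path ends with N8-H1 at 1.01 Å at the product end of the path. The blind forecast of 1.40 Å for N8-H1 at the transition state was 0.12 Å too short.

Then the bond that breaks. The path starts with C1-H1 at 1.10 Å at the reactant end of the path, and next comes C1-H1 at 1.26 Å at the transition state.

Which atoms carry the motion over the saddle point? N8-H1 makes up 49% of the stretching of the three forming and breaking bonds in the imaginary mode. C1-H1 makes up 48% of the stretching of the three forming and breaking bonds in the imaginary mode. C6-C1 makes up 3% of the stretching of the three forming and breaking bonds in the imaginary mode.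

Now the bonding. Bond orders are Wiberg bond orders in the IAO basis and charges are IAO charges, at B3LYP-D3(BJ)/def2-SVP. How far has each bond come? The structure carries C6-C1 with a bond order of 0.58 at the transition state, N8-H1 with a bond order of 0.26 and C1-H1 with a bond order of 0.48. The fourth bond in play stands with N8-C6 with a bond order of 1.50. C6-C1 stands at 60% of its change in bond order. N8-H1 stands at 28% of its change in bond order. C1-H1 stands at 49% of its change in bond order. At the transition state, C6-C1 is further along than N8-H1. On average the three forming and breaking bonds stand at 46% of their change in bond order at the transition state. The structure also has a synchronicity of 0.81 at the transition state. The blind forecast that the transition state would be central holds: the saddle point is central.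

I turn to two atoms of the ring. N8 goes with -0.34 e on N8 at the reactant end of the path and -0.46 e on N8 at the transition state. H1 goes with 0.14 e on H1 at the reactant end of the path and 0.28 e on H1 at the transition state.

Now the energy. Unless something else is named, an energy here is an electronic energy at ωB97M-V/def2-TZVP on geometries from B3LYP-D3(BJ)/def2-SVP in the gas phase, and a barrier is counted from the complex of the two partners. Each partner pays a price for its new shape, and the electronic distortion energy of partner A at B3LYP-D3(BJ)/def2-SVP in the gas phase, 24.4 kcal/mol, is smaller than that of partner B, 38.5 kcal/mol. Between the bent partners the calculation has an electronic interaction energy of -6.8 kcal/mol between the two distorted partners at the transition state at B3LYP-D3(BJ)/def2-SVP in the gas phase. On the orbital side, the gap from the HOMO of partner A to the LUMO of partner B at B3LYP-D3(BJ)/def2-SVP, 7.5 eV, and the gap from the HOMO of partner B to the LUMO of partner A at B3LYP-D3(BJ)/def2-SVP, 7.5 eV, are about the same.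

From one end of the path to the other comes a reaction energy of -17.2 kcal/mol in electronic energy between the minima at the two ends of the path at ωB97M-V/def2-TZVP//B3LYP-D3(BJ)/def2-SVP in the gas phase.

One question remains: how high is the saddle point? In the calculation, keeping the structures of the saddle point and of the minima on both sides as B3LYP-D3(BJ)/def2-SVP gave them, the barrier in electronic energy above the complex of the two partners in the gas phase is 62.4 kcal/mol at B3LYP-D3(BJ)/def2-SVP, 65.5 kcal/mol at M06-2X/def2-TZVP and 64.0 kcal/mol at ωB97M-V/def2-TZVP. The blind forecast of 42.0 kcal/mol for the barrier in electronic energy above the complex of the two partners at ωB97M-V/def2-TZVP//B3LYP-D3(BJ)/def2-SVP in the gas phase was 22.0 kcal/mol too low.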